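On seeing the two structures, the forecaster thought this was a thermal cycloaddition in which a ketene and an aldehyde would close to a four-membered ring. Partner A is `C[CH:1]=[C:4]=O`, which bears C1 and C4, and partner B is `CC(C)(C)[CH:9]=[O:7]`, which bears O7 and C9. The product is a four-membered ring. Its ring atoms are C1, C9, O7 and C4, in that order around the ring. The methyl group stands on C1 and the tert-butyl group stands on C9, and C4 keeps its own oxygen as a carbonyl group. Two bonds form, C1-C9 and C4-O7. C1-C4 drops to a single bond, and C9-O7 drops to a single bond.

The forecaster reasoned that C4 would be the electrophilic site, since it stood between two cumulated double bonds with an oxygen pulling density away. It expected O7 to be the nucleophilic end of the aldehyde carbonyl. To the forecaster, the C4-O7 contact should therefore be far along at the transition state. The forecaster argued that the C1-C9 contact would still be long at that point.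

The forecaster judged that the substituents would work against the reaction. It reasoned that the methyl group on C1 would donate into the ketene and leave C4 a little less electrophilic. It expected the tert-butyl group on C9 to get in the way of C1 arriving at C9, since the two groups would end up on neighbouring ring carbons. It assumed that no catalyst would be there to activate either partner. The forecaster concluded that two neutral closed-shell molecules closing a four-membered ring should face a high barrier.

It reasoned that one new bond would be largely made and that the other would not. The forecaster concluded that the structure would stand partway toward the ring, which would make the transition state central.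

Now to the calculation. Here the path has a single stage. What does the top of that path look like to someone who wants to make this ring? The optimised saddle point has C1-C9 at 2.29 Å at the transition state, and the forecast of 2.30 Å for C1-C9 was 0.01 Å too long, which counts as a hit. Its oxygen side has C4-O7 at 1.82 Å, and the forecast of 1.80 Å for C4-O7 was 0.02 Å too short, which counts as a hit. The closed ring has C1-C9 at 1.56 Å at the product end of the path and C4-O7 at 1.37 Å.

A chemist also wants to know how much bonding stands behind those contacts. Charges are IAO charges and bond orders are Wiberg bond orders in the IAO basis, at B3LYP-D3(BJ)/def2-SVP. The two new contacts carry a C1-C9 bond order of 0.30 at the transition state and a C4-O7 bond order of 0.40. The bonds drawn double in the starting molecules carry a C1-C4 bond order of 1.38 and a C9-O7 bond order of 1.41. How far along the road to the ring is that? C1-C9 has covered 31% of the way to its product bond order, and C4-O7 has covered 38% of the way to its product bond order. The two forming bonds have made 35% of their change in bond order on average. The same structure has a synchronicity of 0.90 at the transition state. On the look of the saddle point as a whole, the blind forecast that the transition state would be central does not hold: this is an early transition state.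

Next comes the price of reaching that structure. Turning to energies, what follows is electronic energy at ωB97M-V/def2-TZVP on geometries from B3LYP-D3(BJ)/def2-SVP in the gas phase wherever nothing else is named, with each barrier counted from the separated molecules. Over the whole step the calculation comes out with a reaction energy in electronic energy between the separate, relaxed molecules of the two sides at ωB97M-V/def2-TZVP//B3LYP-D3(BJ)/def2-SVP in the gas phase that comes to -31.3 kcal/mol.

The frontier orbitals of the separated molecules are a quick thing to check. Partner A has the HOMO of partner A at -6.2 eV at B3LYP-D3(BJ)/def2-SVP and the LUMO of partner A at -1.0 eV at B3LYP-D3(BJ)/def2-SVP. Partner B has the HOMO of partner B at -6.9 eV at B3LYP-D3(BJ)/def2-SVP and the LUMO of partner B at -0.7 eV at B3LYP-D3(BJ)/def2-SVP. The gap from the HOMO of partner B to the LUMO of partner A at B3LYP-D3(BJ)/def2-SVP, 5.9 eV, is larger than the gap from the HOMO of partner A to the LUMO of partner B at B3LYP-D3(BJ)/def2-SVP, 5.6 eV.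

What do the two molecules pay to get into shape for the ring closure? The electronic distortion energy of partner B at B3LYP-D3(BJ)/def2-SVP in the gas phase, 7.7 kcal/mol, is smaller than that of partner A, 20.1 kcal/mol. The 20.1 kcal/mol of electronic energy to distort partner A, the 7.7 kcal/mol of electronic energy to distort partner B and the electronic interaction energy of -6.6 kcal/mol between them add up to the barrier of 21.2 kcal/mol in electronic energy above the separated molecules at B3LYP-D3(BJ)/def2-SVP in the gas phase.

Anyone choosing a solvent will ask about the medium next. Going from the gas phase to the SMD (solvation model based on density) continuum model of toluene at B3LYP-D3(BJ)/def2-SVP, in electronic energy, moves the barrier, counted from the separated molecules, by 0.6 kcal/mol, which counts as about the same. Going from the gas phase to the SMD (solvation model based on density) continuum model of acetonitrile at B3LYP-D3(BJ)/def2-SVP, in electronic energy, moves the barrier, counted from the separated molecules, by 0.4 kcal/mol, which counts as about the same.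

That leaves the height of the climb itself, taken with each method on the same structures. Keeping the structures of the saddle point and of the minima on both sides as B3LYP-D3(BJ)/def2-SVP gave them, the barrier in electronic energy above the separated molecules in the gas phase is 21.2 kcal/mol at B3LYP-D3(BJ)/def2-SVP, 25.2 kcal/mol at M06-2X/6-311+G(d,p), 25.2 kcal/mol at M06-2X/def2-TZVP, 20.9 kcal/mol at PBE0-D3(BJ)/def2-TZVP and 24.3 kcal/mol at ωB97M-V/def2-TZVP. The blind forecast of 33.0 kcal/mol for the barrier in electronic energy above the separated molecules at ωB97M-V/def2-TZVP//B3LYP-D3(BJ)/def2-SVP in the gas phase was 8.7 kcal/mol too high.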